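Take the two molecules as drawn and ask what sits at their reacting atoms. In `Clc1ccc([C:1]#[N+:5][S-:7])cc1`, C1 carries a para-chlorophenyl ring and is triple-bonded to N5; N5 bears a formal plus charge and is bonded to S7, which bears a formal minus charge and has no other neighbour. In `C[C:4](C=O)=[CH2:9]`, C4 carries a methyl group and a formyl group, and a double bond joins it to C9, a methylene end with two hydrogens. The product as drawn is `C[C@:4]1(C=O)[C:1](c2ccc(Cl)cc2)=[N:5][S:7][CH2:9]1`. The step drawn here, read from left to right, is a 1,3-dipolar cycloaddition of a nitrile sulfide to an alkene.

Which atoms of the two molecules pair up? Read the labels and you find two pairs. C1, the carbon end of the nitrile sulfide, pairs with C4, the alkene carbon that holds the methyl and formyl groups. S7, the sulfur end, pairs with the methylene end C9. So C1-C4 forms, and S7-C9 forms. Does any bond break? None does as drawn: the two remaining changes are changes of order. C1-N5, a triple bond in the nitrile sulfide, is a double bond in the product, and C4-C9 drops to a single bond. What stays as it was? The para-chlorophenyl ring, the methyl group and the formyl group all appear unchanged on both sides, and the nitrogen-sulfur bond is drawn single on both sides.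

And what is new in the product? You now have a five-membered ring of C1, N5, S7, C9 and C4. C4 bears four carbon neighbours and is a stereocentre as drawn. C1 keeps its aryl ring, and N5 and S7 carry no formal charge.

Counted from the separated molecules; in this class two molecules meet at the saddle point; all at B3LYP-D3(BJ)/def2-SVP, geometries and harmonic frequencies too, as ideal gases at 298.15 K and 1 atm each. Added here are the changes in zero-point energy and thermal enthalpy and the entropy term, which is minus the temperature times the change in entropy. 2.4 kcal/mol in electronic energy, 15.7 kcal/mol in free energy: a correction of +13.3 kcal/mol. The entropy term alone comes to +12.9 kcal/mol: at the saddle point two molecules move as one unit, and free motion has turned into vibration. 491 reactions counted for the class: a median correction of +13.3 kcal/mol, four in five between +12.2 kcal/mol and +14.8 kcal/mol; here it lies inside that range. A margin of 1.5 kcal/mol around the electronic barrier plus 13.3 kcal/mol took in at least four in five of these reactions: keep it for a further reaction. 2.4 kcal/mol plus 13.3 kcal/mol makes 15.7 kcal/mol; computed: 15.7 kcal/mol; the gap, 0.0 kcal/mol, lies inside the margin.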